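An amino group sits on the branch carbon of this chain, right next to the reacting double bond, and a methyl group sits on that double bond's other end: `C=[C:1](/[CH:6]=[CH:5]\C)[NH2:4]>>C=[C:1]1[CH-:6][C@@H:5](C)[NH2+:4]1`. The steps of one class all share one pattern of changing bonds between the same elements; in this step a carbon-nitrogen bond forms and a carbon-carbon double bond becomes a single bond; the members are steps that start from one molecule, taken from a public data set and computed anew. The class takes in which changing bonds share an atom and leaves out all else in a structure; in size the members go up to 10 non-hydrogen atoms. The reactant `C=[C:1]([NH2:4])/[CH:6]=[CH:5]\C` is an open chain of five carbons with two carbon-carbon double bonds and one amino group. C1 is the branch point: it carries N4, a terminal methylene group through a double bond, and C6 through a single bond. C6 bears one hydrogen and is double-bonded to C5. C5 bears one hydrogen and the methyl group, and that methyl stands cis to C1 across the C6-C5 double bond. N4 is a neutral nitrogen with two hydrogens and a lone pair, and it is attached to C1 alone. In this step N4-C5 forms and C6-C5 drops to a single bond. In the product `C=[C:1]1[CH-:6][C@@H:5](C)[NH2+:4]1` the new N4-C5 bond closes a four-membered ring of C1, C6, C5 and N4. N4 now bears a formal positive charge, C6 bears a formal negative charge with its one hydrogen, and C5 is a stereocentre. Gas phase, electronic energies, barriers from the minimum at the reactant end of the path; the geometries come from B3LYP-D3(BJ)/def2-SVP. 71.0 kcal/mol at M06-2X/def2-TZVP, 69.4 kcal/mol at ωB97M-V/def2-TZVP: this step's barrier moves by -1.6 kcal/mol between the two. The class's own record, 96 steps computed alike: a median move of -1.2 kcal/mol, eight of ten from -2.0 kcal/mol to 0.0 kcal/mol: this step lies inside that span. What carries over to a next step computed alike is the barrier at M06-2X/def2-TZVP plus the class's median, with an allowance of 1.2 kcal/mol, as an estimate of the barrier at ωB97M-V/def2-TZVP: of the steps counted, eight of ten or more bear that out. Left as it stands, this step's 71.0 kcal/mol at M06-2X/def2-TZVP lies 1.6 kcal/mol from its barrier at ωB97M-V/def2-TZVP; with the median added the sum reads 69.8 kcal/mol and misses by 0.4 kcal/mol: within the allowance. This step is itself among the 96 steps counted.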